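Where on the path from the two partners to the ring does the saddle point of this step lie, and how high does it stand: `[CH:9]#[N+:2][S-:5].C[C:4](c1ncco1)=[O:8]>>C[C@:4]1(c2ncco2)[S:5][N:2]=[CH:9][O:8]1`?

The step drawn here, read from left to right, is a 1,3-dipolar cycloaddition of a nitrile sulfide to a carbonyl group.

Partner A is `[CH:9]#[N+:2][S-:5]`, which bears N2, S5 and C9, and partner B is `C[C:4](=[O:8])c1ncco1`, which bears C4 and O8.

Two bonds form, C9-O8 and S5-C4. Both new bonds end on the carbonyl group of partner B, one at each of its atoms. The other ends lie on partner A, at C9 and S5, with N2 between them. C9 carries one hydrogen, and C4 carries a methyl group and an oxazole ring. O8-C4 drops to a single bond, and C9-N2 goes from triple to double as drawn. C9, N2, S5, C4 and O8 make up the new ring of the product.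

Three questions are open. Which of the two new bonds has come further at the saddle point? Which partner gives electrons? What does it cost to bend each partner into shape?

The optimised saddle point has lengths of 1.89 Å for C9-O8 and 2.76 Å for S5-C4 at the transition state. The product end has C9-O8 at 1.36 Å at the product end of the path and S5-C4 at 1.90 Å.

The charges are IAO charges and the bond orders are of Wiberg's kind, in the IAO basis, at B3LYP-D3(BJ)/def2-SVP. On that scale the saddle point shows a C9-O8 bond order of 0.36 at the transition state and an S5-C4 bond order of 0.26. In terms of progress, C9-O8 stands at 33% of its change in bond order, and S5-C4 stands at 29% of its change in bond order. C9-O8 and S5-C4 are about equally far along at the transition state. The position on the path is plain as well: the saddle point is early, and along the path the bonds change in one stage.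

Now the flow of electrons. In the calculation, partner A has given up 0.07 e of charge at the transition state, and partner B has taken up 0.07 e of charge at the transition state. On the orbital side, the gap from the HOMO of partner A to the LUMO of partner B at B3LYP-D3(BJ)/def2-SVP, 4.3 eV, is smaller than the gap from the HOMO of partner B to the LUMO of partner A at B3LYP-D3(BJ)/def2-SVP, 6.6 eV.

Next comes the height of the saddle point. Unless something else is named, an energy here is an electronic energy at ωB97M-V/def2-TZVP on geometries from B3LYP-D3(BJ)/def2-SVP in the gas phase, and a barrier is counted from the complex of the two partners. The calculation finds a barrier of 14.2 kcal/mol in electronic energy above the complex of the two partners at ωB97M-V/def2-TZVP//B3LYP-D3(BJ)/def2-SVP in the gas phase.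

The cost of bending each partner is a separate matter: the electronic distortion energy of partner B at B3LYP-D3(BJ)/def2-SVP in the gas phase, 4.7 kcal/mol, is smaller than that of partner A, 17.4 kcal/mol.

Where does the step end? The path closes with a reaction energy in electronic energy between the minima at the two ends of the path at ωB97M-V/def2-TZVP//B3LYP-D3(BJ)/def2-SVP in the gas phase that comes to -31.5 kcal/mol.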